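As drawn, the reactant `[H]/N=[C:9]([C:1]#C)/[C:7](N)=[CH:4]\C` is an open chain. The imine carbon C9 carries the imine nitrogen, the ethynyl group through C1, and the neighbouring carbon C7. C7 bears an amino group and is joined by a double bond to C4, which carries a hydrogen and a methyl group. In the product `[H]/N=[C:9]1\[C:7](N)([C:1]#C)[CH:4]1C` the carbons C9, C7 and C4 make up a three-membered ring, the imine nitrogen stands outside that ring on C9, and the ethynyl group is found on C7 beside the amino group.

Setting the two drawings side by side gives the list of changes. C7-C1 forms and C9-C4 forms, while C9-C1 breaks. C7-C4 drops to a single bond. The four reacting atoms C1, C9, C7 and C4 form a ring of four at the saddle point.

What would one anticipate from the structures alone? The forecaster pictured the ethynyl carbon bridging the giving and the receiving carbon. It reasoned that the amino lone pair should make the receiving carbon a good acceptor (a premise that holds only if that carbon becomes iminium-like, not for the electron-rich enamine as drawn), and that the linear pi system of the migrating group should ease the shift. The forecaster expected the old bond to the ethynyl carbon to be clearly stretched, and it expected the new one to be longer still. It reasoned that loss of the old bond would precede the full making of the new one, so that the breaking bond should be the further along of the two. On the energy, the forecaster argued that bending a conjugated chain into a small ring while breaking a strong carbon-carbon bond should be costly, and that the loss of conjugation should add to the cost.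

Now the geometry of the saddle point. The calculation gives lengths of 1.90 Å for C7-C1 and 1.61 Å for C9-C4 and 1.58 Å for C9-C1 at the transition state. On the new bond to the ethynyl carbon: the forecast of 2.05 Å for C7-C1 was 0.15 Å too long, which counts as a hit. On the old one: the forecast of 1.90 Å for C9-C1 was 0.32 Å too long. For the ring-closing contact and the departing bond at C9, C9-C4 at the transition state, 1.61 Å, and C9-C1, 1.58 Å, are about the same.

Distances alone do not say how far each bond has changed, and bond orders serve for that question; the charges are IAO charges and the bond orders are of Wiberg's kind, in the IAO basis, at B3LYP-D3(BJ)/def2-SVP on the data set's geometries. For the ring closure the calculation finds that C9-C4 has made 79% of its change in bond order at the transition state. For the two bonds of the ethynyl shift, C7-C1 has made 34% of its change in bond order, and C9-C1 has made 32% of its change in bond order. Between ring closure and the arriving ethynyl group, at the transition state, C7-C1 is less advanced than C9-C4; likewise, at the transition state, C9-C1 is less advanced than C9-C4. On the two bonds to C1: the blind forecast that C9-C1 would be further along than C7-C1 at the transition state stays open: the calculation does not settle it. The former double bond appears as C7-C4 with a bond order of 1.01 at the transition state. Over the whole set, the three forming and breaking bonds have made 48% of their change in bond order on average, and the transition state is central.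

There remains the question of height. For what follows, the level is B3LYP-D3/TZVP in the gas phase and the energies are given in electronic energy, unless something else is named; a barrier is counted from the reactant as the data set optimised it on its own. The energies are the RGD1 data set's own, at B3LYP-D3/TZVP; the set assigned the saddle point to this reaction with a trained classifier and reports no path followed from it at a DFT level; bond orders and charges are ours, at B3LYP-D3(BJ)/def2-SVP on the data set's geometries. The calculation gives a barrier of 90.7 kcal/mol in electronic energy at B3LYP-D3/TZVP in the gas phase (above the reactant as the data set optimised it on its own). On this quantity, the blind forecast of 62.0 kcal/mol for the barrier in electronic energy at B3LYP-D3/TZVP in the gas phase (above the reactant as the data set optimised it on its own) was 28.7 kcal/mol too low. The comparison of the two sides comes out as a reaction energy of 22.7 kcal/mol in electronic energy at B3LYP-D3/TZVP in the gas phase (between the molecules of the two sides, each as the data set optimised it on its own). For the way back, from the three-membered ring to the open chain, the calculation gives a reverse barrier of 68.1 kcal/mol in electronic energy at B3LYP-D3/TZVP in the gas phase (above the product as the data set optimised it on its own).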